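`CC(=O)O[C@H:5]1[CH:3]=[C:9](C)[O:6]1`

An acetoxy group and a hydrogen sit on C5, a hydrogen on C3 and a methyl group on C9 in `CC(=O)O[C@H:5]1[CH:3]=[C:9](C)[O:6]1>>CC(=O)O/[CH:5]=[CH:3]/[C:9](C)=[O:6]`. As drawn, from left to right, this step is a four-electron ring opening of a 2H-oxete. The reactant is a ring of four atoms, C5, C3, C9 and O6, in which C3 and C9 share the double bond and O6 links C9 to C5. C5 is the saturated ring carbon and the one stereocentre of the reactant. The product is an open chain, a methyl ketone that is also an enol ester. The O6-C5 bond breaks, and no bond forms between atoms that were apart. O6-C9 rises to a double bond, the carbonyl group of the ketone. C9-C3 drops to a single bond. C3-C5 rises to a double bond, drawn trans, with the acetoxy oxygen on C5 across from C9 on C3. Reaction energies are differences between the reactant and the product, each at its lowest located minimum; the energies are electronic, in the gas phase; the geometries come from B3LYP-D3(BJ)/def2-SVP and stay the same at both levels. This step's reaction energy is -27.7 kcal/mol at B3LYP-D3(BJ)/def2-SVP and -22.8 kcal/mol at ωB97M-V/def2-TZVP; the shift is +4.9 kcal/mol. In this class, with 319 steps counted, the median shift is +4.3 kcal/mol and eight of ten fall between +2.6 kcal/mol and +5.8 kcal/mol; this step, one of those counted, lies inside that span. As to a further step of the class, the estimate of the reaction energy at ωB97M-V/def2-TZVP is the value at B3LYP-D3(BJ)/def2-SVP plus 4.3 kcal/mol, give or take 1.7 kcal/mol (how far the span above reaches from its median); the margin tells how well the one level can stand in for the other in this class, not how accurate either is. This step by the rule: -27.7 kcal/mol plus 4.3 kcal/mol comes to -23.4 kcal/mol; the calculation at ωB97M-V/def2-TZVP has -22.8 kcal/mol, 0.6 kcal/mol away, inside the margin.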